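Here is what stands on the board: `n1(C2CC2)cc(C(O)=O)c(c2c1c(c(N1C[C@@H]3CCCN[C@@H]3C1)c(F)c2)[C:3]#[CH:9])=O.[N:6](Cc1ccc(cc1)F)=[N+:5]=[N-:1]>>c1cc(ccc1F)C[n:6]1[c:3]([cH:9][n:1][n:5]1)-c1c(N2C[C@H]3NCCC[C@H]3C2)c(cc2c(=O)c(cn(C3CC3)c21)C(=O)O)F`. In the substrate, C3 is the inner alkyne carbon and is bonded to the fused ring system, while C9 is the terminal carbon and carries only its hydrogen. The ring carbons on either side of C3 are the one bearing the saturated bicyclic amine and the fusion carbon bonded to the ring nitrogen with the cyclopropyl group. In the fluorobenzyl azide, N6 carries the benzylic methylene group, N5 is the central nitrogen with the formal positive charge, and N1 is the terminal nitrogen with the formal negative charge.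

Two bonds form: C9-N1 and C3-N6. The product carries a new five-membered ring, and the fused ring system and the fluorobenzyl group stand on neighbouring atoms of it. In kind, the step is a cycloaddition of an azide to a terminal alkyne that gives the 1,5-triazole. Both geometries and energies stem from a neural network potential named OrbMol v2. The potential imitates ωB97M-V with def2-TZVPD. A small network taught on like steps at the potential's target DFT level corrected geometries and energies alike.

So we have questions for the saddle point. Which of the two new bonds is the shorter there? In the calculation, C9-N1 in the transition structure, 2.11 Å, is shorter than C3-N6, 2.17 Å. For comparison, the product side has C9-N1 of length 1.35 Å in the path's last minimum and C3-N6 at 1.36 Å in the path's last minimum.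

How far has each bond changed? For the questions ahead, charges and Wiberg bond orders come from GFN2-xTB. The new bonds carry C9-N1 with a bond order of 0.30 in the transition structure and C3-N6 with a bond order of 0.22. In the alkyne unit of the substrate we read C9-C3 with a bond order of 2.51. In the azide unit we read N6-N5 with a bond order of 1.48 and N5-N1 with a bond order of 2.04.

Which partner gives electrons? Here the substrate has given up electron density at the transition state, and the fluorobenzyl azide has taken up electron density at the saddle point.

Now, how large is the barrier? For all the energies we use here, numbers mean gas-phase electronic energy, measured from the partners' complex. The climb comes out as a 24.0 kcal/mol barrier. The barrier counts from one conformer and arrangement of the partners, and a lower one may exist.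

And where does the step finish? The calculation places it at a reaction energy that comes to -68.1 kcal/mol between the two end minima.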